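`COC[C:8](c1ccc(Cl)cc1)=[O+:4][BH3-:9]`

Two groups sit on the carbonyl carbon C8 in the reaction as drawn, `COC[C:8](c1ccc(Cl)cc1)=[O+:4][BH3-:9]>>COC[C@@H:8](c1ccc(Cl)cc1)[O:4][BH2:9]`: a para-chlorophenyl ring and a methoxymethyl group, whose methylene carbon is the atom joined to C8. As drawn, from left to right, this step is a hydride shift from boron to carbon in the Lewis adduct of a borane and a carbonyl compound. The left side holds one molecule, the adduct, in which the carbonyl oxygen O4 is double-bonded to C8 and carries the borane unit through B9. The drawing gives this adduct a formal positive charge on O4 and a formal negative charge on B9, and B9 bears three hydrogens, one of them the named H9. The right side also holds one molecule, an alkoxyborane with no formal charges, in which B9 bears two hydrogens. One bond is new on the product side: H9-C8 forms. One bond is gone: B9-H9 breaks. The carbon-oxygen double bond C8-O4 of the adduct drops to a single bond. With H9 attached, C8 holds four different substituents and is a stereocentre, and the product is drawn with one defined configuration there. In this class one molecule becomes another; for both reaction energies the reactant side's energy is taken off the product side's: a difference between the reactant and the product, each at its lowest located minimum; everything here is at B3LYP-D3(BJ)/def2-SVP in the gas phase, the geometries and harmonic frequencies too; each species counts as an ideal gas at 1 atm, 298.15 K. A correction of +1.3 kcal/mol leads from this step's reaction energy of -30.6 kcal/mol in electronic energy to -29.3 kcal/mol in free energy. The correction splits into +2.1 kcal/mol from zero-point energy and thermal enthalpy and -0.8 kcal/mol from the entropy term. Class aside, over 14,077 computed steps in which one molecule becomes another, none larger than 26 non-hydrogen atoms, the median correction is 0.0 kcal/mol, four in five from -1.7 kcal/mol to +2.8 kcal/mol; so a step of no known class is estimated by its electronic reaction energy unchanged, with 2.8 kcal/mol as the margin. Among 253 counted steps of this class the median correction is +2.8 kcal/mol; +1.7 kcal/mol to +3.7 kcal/mol holds four in five; this step lies under that range. To estimate the reaction energy in free energy of a further step of this class, add 2.8 kcal/mol to its electronic reaction energy and allow 1.1 kcal/mol, that range's farthest reach from its median; such a margin covers the correction alone and says nothing of how accurate either reaction energy is. This step by the coarser rule: -30.6 kcal/mol unchanged, against -29.3 kcal/mol from the calculation, a gap of 1.3 kcal/mol, inside that rule's margin of 2.8 kcal/mol. With the class's median instead, -30.6 kcal/mol plus 2.8 kcal/mol makes -27.8 kcal/mol, 1.5 kcal/mol away from the computed -29.3 kcal/mol, outside the class's margin of 1.1 kcal/mol; here the coarser rule comes nearer.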